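`C/[CH:1]=[N+:2](/C)[O-:8].O=C/[CH:6]=[CH:9]/C(F)(F)F>>C[C@@H:1]1[N:2](C)[O:8][C@@H:9](C(F)(F)F)[C@@H:6]1C=O`

`C=C/[CH:1]=[N+:2](/C)[O-:8].O=C/[CH:6]=[CH:9]/C(F)(F)F>>C=C[C@H:1]1[N:2](C)[O:8][C@H:9](C(F)(F)F)[C@H:6]1C=O`

The two reactions drawn here belong to one class: read from left to right, each is a 1,3-dipolar cycloaddition of a nitrone to an alkene.

Single change between the two drawings: the group on C1 of the nitrone, methyl in the methyl member and vinyl in the vinyl member. Everything else is shared. The nitrone is built on the three-atom unit C1, N2, O8. C1 is double-bonded to N2 and also bears one hydrogen; N2 carries a methyl group and the formal plus charge; O8 carries the formal minus charge. The vinyl group has its own carbon-carbon double bond, attached directly to C1 and drawn intact in the product. The partner in both members is one alkene, an aldehyde with a trifluoromethyl group at its far end: C6 and C9 are joined by the double bond, C6 bears the formyl group and C9 the trifluoromethyl group. Two bonds form, C1-C6 and O8-C9. C1-N2 drops to a single bond, and C6-C9 drops to a single bond. The varied group therefore stands directly on a reacting atom, one that gets a new bond. Each product is an uncharged isoxazolidine, a five-membered ring of C1, N2, O8, C9 and C6, with methyl on N2, formyl on C6, trifluoromethyl on C9 and the member's own group on C1.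

Each structure is the one optimised at B3LYP-D3(BJ)/def2-SVP, whatever the level of its energy; for either member a barrier is the height above the separated molecules; a gap is called only where it is larger than 1.0 kcal/mol; all barriers here are electronic energies in the gas phase. Each member's transition state is the exo one; the endo paths are not compared here.

The barriers at B3LYP/def2-SVP are 11.6 kcal/mol for the methyl member and 13.7 kcal/mol for the vinyl member: the two lie 2.1 kcal/mol apart, and the methyl member has the lower barrier.

At B3LYP-D3(BJ)/def2-SVP the calculation gives 2.3 kcal/mol for the methyl member and 4.0 kcal/mol for the vinyl member; the gap is 1.7 kcal/mol, and the lower barrier is the methyl member's.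

Going from B3LYP/def2-SVP to B3LYP-D3(BJ)/def2-SVP, the barrier of the methyl member moves by -9.3 kcal/mol, that of the vinyl member by -9.7 kcal/mol: the gap (the vinyl member's barrier less the methyl member's) goes from +2.1 kcal/mol to +1.7 kcal/mol and so moves by 0.4 kcal/mol.

Across 211 counted pairs of 286 reactions in this class, the same change of level moves a barrier by 8.6 kcal/mol in the median and a pair's gap by 0.5 kcal/mol, sizes without sign; eight of ten gaps move by 1.0 kcal/mol or less; among the 134 pairs with a called gap at B3LYP/def2-SVP the order is the same at B3LYP-D3(BJ)/def2-SVP for 121, the other way round for none and too close to call for 13; this pair is one of those counted.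

If a further pair of this class is in question, the estimate of the gap at B3LYP-D3(BJ)/def2-SVP is the gap at B3LYP/def2-SVP, to within 1.0 kcal/mol in eight cases of ten; against a gap's 0.5 kcal/mol, a barrier's own median move is 8.6 kcal/mol: twice as much or more; these numbers leave aside how near either level comes to the truth.

This pair's own move of the gap, 0.4 kcal/mol, lies within the 1.0 kcal/mol that covers eight cases of ten; the pair's order holds: the methyl member has the lower barrier at B3LYP/def2-SVP and at B3LYP-D3(BJ)/def2-SVP.

How often such an estimate holds was counted on some computed cases of the class; for further cases it may hold less often.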